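`C[c:4]1[c:2]([O:11][C:10]([CH:9]=[CH2:3])(C)C)[cH:12][c:5]([c:6](O)c1)C/C=C(/CC/C=C(/Cc1cc(co1)C)C)C`

What would the two methyl groups on C10 do? That was the forecaster's opening question on seeing this step: `C[c:4]1[c:2]([O:11][C:10]([CH:9]=[CH2:3])(C)C)[cH:12][c:5]([c:6](O)c1)C/C=C(/CC/C=C(/Cc1cc(co1)C)C)C>>c1(C)coc(C/C(=C/CC/C(=C/C[C:5]2[C@@H:12]([CH2:3][CH:9]=[C:10](C)C)[C:2](=[O:11])[C:4](=C[C:6]=2O)C)C)C)c1`. The step is a Claisen shift of an allyl aryl ether.

In the reactant, O11 joins the ring carbon C2 to C10, which bears the two methyl groups and the vinyl group C9-C3. The ring carbon C12 bears a hydrogen and lies between C2 and C5. C5 carries the long chain that ends in a furan ring, C6 carries a hydroxyl group, and C4 carries a methyl group. As drawn, C3-C12 forms and C10-O11 breaks. In the product, C12 bears the new chain and C2 is a carbonyl carbon.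

The forecaster reasoned that the ring left in the product would cost energy and keep the barrier up. It judged that the methyl groups on C10 would matter most. It reasoned that a tertiary carbon would weaken the bond from O11 to C10. The forecaster expected those methyl groups to stabilise partial positive and radical character on the allyl fragment. It therefore expected a barrier below that of the parent allyl aryl ether. The same substitution should stretch C10-O11 well beyond its normal length at the transition state. The forecaster expected C3-C12 to remain long there, with cleavage outrunning bond formation.

The origin of both energies and geometries is OrbMol v2, a neural network potential. For all that comes next, the scale is gas-phase electronic energy, from the minimum at the start of the path, if nothing else is said. The calculation arrives at a 33.1 kcal/mol barrier. The blind guess of 29.5 kcal/mol for the barrier came out 3.6 kcal/mol too low. Beside it stands a reaction energy of 5.7 kcal/mol, between the path's two minima. A single starting conformer underlies the barrier.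

Now the bonds. The Wiberg bond orders stem from GFN2-xTB. In the allyl part of the drawn structures, C3-C9 falls to a single bond and C9-C10 turns into a double bond. The allyl part of the saddle point shows a bond order of 1.49 for C3-C9 in the transition structure and a bond order of 1.40 for C9-C10. In the ring, O11-C2 and C5-C6 rise to double bonds, while C2-C12, C12-C5 and C2-C4 drop to single bonds. For the two that gain, the computed structure has a bond order of 1.43 for O11-C2 and a bond order of 1.47 for C5-C6. For the three that give up double-bond character, the values are a bond order of 1.20 for C2-C12, a bond order of 1.26 for C12-C5 and a bond order of 1.16 for C2-C4.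

Two bonds remain, the one that breaks and the one that forms. The bond that breaks shows a bond order of 0.28 for C10-O11. The optimised reactant has C10-O11 of length 1.45 Å in the path's first minimum, set beside C10-O11 at 2.12 Å at the transition state. The guess of 2.25 Å for C10-O11 turned out 0.13 Å too long.

The new bond shows a bond order of 0.33 for C3-C12. The optimised product has a C3-C12 length of 1.57 Å at the product end of the path, set beside C3-C12 measuring 2.18 Å at the saddle. The forecast of 2.50 Å for C3-C12 turned out 0.32 Å too long. The potential imitates ωB97M-V/def2-TZVPD. The energy of the saddle point was lowered by three tenths of a kcal/mol, a correction fitted to DFT on like steps.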